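Trust nothing yet; start with what the drawing itself can prove. At the reactant end of the path there are two separate molecules, and the reaction as drawn is `CC[C:7]#[N+:2][N-:1]C.CN(C)C(=O)[C:9]#[CH:8]>>CC[c:7]1[n:2][n:1](C)[cH:8][c:9]1C(=O)N(C)C`. As drawn, from left to right, this step is a 1,3-dipolar cycloaddition of a nitrile imine to an alkyne.

Read the left side atom by atom. In `CC[C:7]#[N+:2][N-:1]C`, C7 carries an ethyl group and shares a triple bond with N2. N2 bears a formal positive charge, and its neighbour N1 bears a formal negative charge and a methyl group. In `[CH:8]#[C:9]C(=O)N(C)C`, C8 is the end of the triple bond and holds its hydrogen, while C9 holds the dimethylamide group. C7 and C9 belong to different molecules here, and so do N1 and C8. The right side demands two new bonds, C7-C9 and N1-C8. They close a ring of five atoms: C7, N2, N1, C8 and C9. C7-N2, N2-N1 and C9-C8 exist already on the left and stay as links of that ring on the right. The ethyl group stays on C7, the methyl group on N1, the dimethylamide group on C9. The drawing settles which atoms pair up. Height, timing and the place of the saddle point remain open.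

Unless something else is named, an energy here is an electronic energy at B3LYP-D3(BJ)/def2-SVP in the gas phase and a barrier is counted from the complex of the two partners. The charges are IAO charges and the bond orders are of Wiberg's kind, in the IAO basis.

How far apart do C7 and C9 stand, and N1 and C8, at the opening of the stretch in which the bonds change? 1% of the way along the stretch of the path in which the bonds change, the electronic energy at B3LYP-D3(BJ)/def2-SVP in the gas phase lies 5.1 kcal/mol above the complex of the two partners; C7-C9 measures 2.74 Å (bond order 0.05), N1-C8 measures 2.57 Å (0.09).

Where, then, does the transition state lie? The transition state comes at 25% of the stretch of the path in which the bonds change. How far have the bond changes come there? Judged by how far the bond changes have come at the transition state, 16% on average (under 40% early, over 60% late), the transition state is early; the per cent of the stretch says where it lies on the way, which is another measure. And what does the saddle point cost? The climb comes out as a barrier that comes to 7.7 kcal/mol above the complex of the two partners, in electronic energy at B3LYP-D3(BJ)/def2-SVP in the gas phase. Beside it stands a barrier that comes to 9.2 kcal/mol above the complex of the two partners, in electronic energy at ωB97M-V/def2-TZVP//B3LYP-D3(BJ)/def2-SVP in the gas phase.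

Timing is the next thing to test. Do C7-C9 and N1-C8 change together, or one after the other? Along the path N1-C8 and C7-C9 change together. By what point has each of them made half of its change? C7-C9 has made half of its change by 56% of the stretch of the path in which the bonds change, and N1-C8 has made half of its change by 53% of that stretch.

What do C7-C9 and N1-C8 look like towards the close of the stretch? 99% of the way along the stretch of the path in which the bonds change, the electronic energy at B3LYP-D3(BJ)/def2-SVP in the gas phase lies 84.8 kcal/mol below the complex of the two partners; C7-C9 measures 1.47 Å (bond order 1.21), N1-C8 measures 1.40 Å (1.21). Finished there? At 99% of that stretch the path is not yet at its end: the energy there lies 19.1 kcal/mol above the minimum at the product end of the path. The calculation gives a reaction energy that comes to -103.9 kcal/mol between the minima at the two ends of the path, in electronic energy at B3LYP-D3(BJ)/def2-SVP in the gas phase.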